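Three bonds have to be made or broken in `N[C:1](=O)[C@H:2](N)[CH2:4][OH:9]>>N[CH:2]=[CH2:4].N[C:1](=O)[OH:9]`: C1-O9 forms, C2-C1 breaks and C4-O9 breaks. In this step, as in every member of its class, a carbon-oxygen bond forms, a carbon-carbon bond breaks, a carbon-oxygen bond breaks and a carbon-carbon single bond becomes a double bond; the members are steps that start from one molecule, all from two public data sets and recomputed here. Of a structure only the changing bonds, and which of them have an atom in common, decide on membership; 10 non-hydrogen atoms is the largest member's size. The reactant is the primary amide of serine, with a chain of three carbons. C1 is the amide carbon, bearing a doubly bonded oxygen and an amino group. C2 is the stereocentre between C1 and C4, bearing an amino group and one hydrogen. C4 is a methylene carbon carrying the hydroxyl group, whose oxygen is O9. In the reactant C1 and O9 are three bonds apart, joined through C2 and C4. At the saddle point C1, C2, C4 and O9 form a ring of four atoms. The step gives two molecules. One is `[CH2:4]=[CH:2]N`, aminoethene, whose new double bond C2-C4 has the amino group and one hydrogen on C2 and two hydrogens on C4. The other is `N[C:1](=O)[OH:9]`, carbamic acid, whose new bond C1-O9 puts a hydroxyl group on the carbon that already bears the doubly bonded oxygen and the amino group. On geometries from B3LYP-D3(BJ)/def2-SVP throughout: electronic energies in the gas phase, with barriers from the minimum at the reactant end of the path. At M06-2X/def2-TZVP this step's barrier is 77.9 kcal/mol, at ωB97M-V/def2-TZVP 75.1 kcal/mol: a move by -2.8 kcal/mol. The class's own record, 343 steps computed alike: a median move of -2.2 kcal/mol, eight of ten from -3.1 kcal/mol to -0.5 kcal/mol: this step lies inside that span. With the median of the class added, the barrier at M06-2X/def2-TZVP met the one at ωB97M-V/def2-TZVP within 1.7 kcal/mol in eight of ten or more of the counted steps; the same sum and allowance serve for a next step computed alike. Left as it stands, this step's 77.9 kcal/mol at M06-2X/def2-TZVP lies 2.8 kcal/mol from its barrier at ωB97M-V/def2-TZVP; with the median added the sum reads 75.7 kcal/mol and misses by 0.6 kcal/mol: within the allowance. This step is one of the 343 steps counted.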